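In `C[N+:3](C)([O-:5])[CH2:2][C:7]#[C:9]c1ccoc1>>C[N:3](C)[O:5][C:9](c1ccoc1)=[C:7]=[CH2:2]`, N3 carries two methyl groups, the oxygen O5 and the methylene carbon C2; the drawing gives N3 a formal plus charge and O5 a formal minus charge. C2 bears two hydrogens and links N3 to the alkyne, where C7 is triple-bonded to C9. C9 carries a furan ring, attached through the ring's beta carbon, and C7 has no substituent beyond C2 and C9. The step drawn here, read from left to right, is a [2,3] shift of propargylamine N-oxides to O-allenyl hydroxylamines. Note for later: the reactant `C[N+:3](C)([O-:5])[CH2:2][C:7]#[C:9]c1ccoc1` is a tertiary amine oxide, with O5 and C9 as the two atoms that have to connect. C9-O5 forms, joining the oxide oxygen to the alkyne carbon that bears the furan ring. C2-N3 breaks, cutting the nitrogen from the methylene carbon. C7-C2 rises to a double bond, and C9-C7 is drawn double on the product side. The product `[CH2:2]=[C:7]=[C:9]([O:5][N:3](C)C)c1ccoc1` is an allene running C2, C7, C9, with C2 as its terminal methylene and C9 now bearing O5 and the furan ring. N3 is neutral, bonded to O5 and its two methyl groups, and neither formal charge remains. Counted from the reactant at its lowest located minimum: electronic energies, gas phase, geometries from B3LYP-D3(BJ)/def2-SVP throughout. This step's barrier is 25.4 kcal/mol at M06-2X/def2-TZVP and 22.9 kcal/mol at ωB97M-V/def2-TZVP: it moves by -2.5 kcal/mol. The median move among 36 steps of its class computed alike is -2.0 kcal/mol; eight of ten of those steps lie between -2.7 kcal/mol and -1.0 kcal/mol: this step lies inside that span. Take the barrier at M06-2X/def2-TZVP of a next step computed alike and add the median of its class; the barrier at ωB97M-V/def2-TZVP should lie within 1.0 kcal/mol of that: for eight of ten or more of the counted steps the allowance was enough. By themselves this step's two barriers differ by 2.5 kcal/mol; counting the median in, the sum is 23.4 kcal/mol, the distance 0.5 kcal/mol: within the allowance. None of the 36 steps counted is this step.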